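The structures as drawn set out the case: `c1(cc2cc(cnc2nc1OC)C(=O)N[C@H]1CC[C@H](C([OH:6])(C)C)CC1)Cl.c1[n+:7]([C:8](=O)C)ccn1C.[C:2](=O)(C(C)C)[O-:4]>>O=C(c1cc2c(nc1)nc(c(Cl)c2)OC)N[C@H]1CC[C@H](C(C)(C)[O:6][C:8](=O)C)CC1.O=[C:2](C(C)C)[OH:4].c1n(c[n:7]c1)C`. O6 is the hydroxyl oxygen of a tertiary alcohol in the substrate: the carbon bearing it also carries two methyl groups and a carbon of a cyclohexane ring, and that ring bears the amide nitrogen at its other substituted carbon. H6 sits on O6. C8 is the carbonyl carbon of the acetyl methylimidazolium, with a methyl group and a carbonyl oxygen on it, and its neighbour N7 is the ring nitrogen that carries the formal positive charge. O4 is an oxygen of the isobutyrate, bonded to C2 and carrying the formal negative charge; C2 also bears an isopropyl group and a second oxygen. The step is an acyl transfer from an acyl imidazolium ion to an alcohol, with a carboxylate taking the proton. Read from the labels, O6-C8 and H6-O4 form, while C8-N7 and O6-H6 break.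

What stands open is the arrangement at the transition state. How long are O6-C8 and C8-N7 there? Where does H6 stand between O6 and O4? The bonds that must break show C8-N7 of length 1.46 Å at the path's start and an O6-H6 distance of 1.01 Å at the reactant end of the path. The bonds that must form show O6-C8 at 1.35 Å at the product end of the path and an H6-O4 distance of 0.98 Å at the path's product end. The saddle point shows an O6-C8 distance of 1.96 Å and H6-O4 at 1.20 Å and C8-N7 at 1.51 Å and O6-H6 at 1.21 Å at the transition state.

What do the bond orders say of the same structure? In what follows, GFN2-xTB provided the Wiberg bond orders. Around C8, the optimised structure has a bond order of 0.35 for O6-C8 at the saddle point and a bond order of 0.83 for C8-N7. Around H6, the computation returns a bond order of 0.39 for O6-H6 and a bond order of 0.43 for H6-O4. On the carboxylate side, the same structure has a bond order of 1.33 for C2-O4.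

How high is the barrier, and what energy separates the two sides of the step? The origin of energies and coordinates is a neural network potential named OrbMol v2. The potential imitates ωB97M-V with def2-TZVPD. Every electronic energy includes a correction from a small network taught on similar steps at the potential's target DFT level. For this step, barriers count from the reactant-side minimum, in gas-phase electronic energy; at the start of the path the molecules form a single complex. The computation gives a 6.1 kcal/mol barrier. The overall step carries a -22.2 kcal/mol reaction energy from the first minimum to the last, with the products still together as one complex. One arrangement and conformer of the partners was followed, and a lower one is not ruled out. Electronic energies hold no zero-point energy, while a hydrogen moves in this step. At the end of this path the imidazole has left the carbon; a shallow tetrahedral adduct on the way is not ruled out at the reference level.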